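Before any number, what does the drawing itself settle? `C[C:7](=[CH2:1])[CH-:5][N+:9]#[C:3]c1cccc(Cl)c1>>C[C:7]1=[CH:5][N:9]=[C:3](c2cccc(Cl)c2)[CH2:1]1` C7 carries a methyl group and a double bond to the methylene end C1, and it is also bonded to C5, the carbon with the formal negative charge. C5 is joined to the positively charged N9. C3, triple-bonded to N9, carries a phenyl ring with chlorine in a meta position. One new bond is drawn: C3-C1 forms. C5-C7 rises to a double bond and C7-C1 drops to a single bond, while the drawing has C3-N9 as a triple bond on the left and a double bond on the right. The product holds a five-membered ring with one nitrogen.

The step drawn here, read from left to right, is a 1,5-electrocyclisation of a C-vinyl nitrile ylide.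

Two things remain to be known. How high is the saddle point, and does that height depend on the kind of energy quoted? And where does the step end?

A height needs its convention: barriers are counted from the reactant at its lowest located minimum; unless something else is named they are given in electronic energy, in the gas phase, at ωB97M-V/def2-TZVP//B3LYP-D3(BJ)/def2-SVP. The calculation arrives at a barrier of 10.9 kcal/mol at ωB97M-V/def2-TZVP//B3LYP-D3(BJ)/def2-SVP in the gas phase, in electronic energy, above the reactant at its lowest located minimum. That figure leaves the vibrations out, and a sceptic asks what they contribute. Zero-point energy brings a barrier of 10.4 kcal/mol at ωB97M-V/def2-TZVP//B3LYP-D3(BJ)/def2-SVP in the gas phase, in electronic energy with zero-point energy, above the reactant at its lowest located minimum. Enthalpy yields a barrier of 10.0 kcal/mol at ωB97M-V/def2-TZVP//B3LYP-D3(BJ)/def2-SVP in the gas phase, in enthalpy, above the reactant at its lowest located minimum.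

Next comes a barrier of 11.4 kcal/mol at ωB97M-V/def2-TZVP//B3LYP-D3(BJ)/def2-SVP in the gas phase, in free energy (harmonic, 1 atm), above the reactant at its lowest located minimum. What of the soft vibrations? The treatment of low modes after Grimme places each vibration's entropy between that of a harmonic oscillator and that of a free rotor, the softer the vibration the closer to the rotor, while zero-point energy and enthalpy stay harmonic. This treatment gives a barrier of 11.0 kcal/mol at ωB97M-V/def2-TZVP//B3LYP-D3(BJ)/def2-SVP in the gas phase, in free energy (low modes after Grimme, 1 atm), above the reactant at its lowest located minimum.

That leaves the standard state, the last choice to check. The harmonic treatment there gives a barrier of 11.4 kcal/mol at ωB97M-V/def2-TZVP//B3LYP-D3(BJ)/def2-SVP in the gas phase, in free energy (harmonic, 1 M), above the reactant at its lowest located minimum. The Grimme treatment there gives a barrier of 11.0 kcal/mol at ωB97M-V/def2-TZVP//B3LYP-D3(BJ)/def2-SVP in the gas phase, in free energy (low modes after Grimme, 1 M), above the reactant at its lowest located minimum.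

Finally, where does the step end relative to its start? The step has a reaction energy of -51.8 kcal/mol at ωB97M-V/def2-TZVP//B3LYP-D3(BJ)/def2-SVP in the gas phase, in electronic energy, between the minima at the two ends of the path. It also shows a reaction energy of -44.7 kcal/mol at B3LYP-D3(BJ)/def2-SVP in the gas phase, in electronic energy, between the minima at the two ends of the path.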